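Note to self: start from the drawings. The 2-chlorophenyl member is `CC(=O)/[CH:2]=[CH:1]/[CH:9]=[CH2:6].Clc1ccccc1[CH:4]=[O:7]>>CC(=O)[C@@H:2]1[CH:1]=[CH:9][CH2:6][C@H:4](c2ccccc2Cl)[O:7]1`, and the 3-cyanophenyl member is `CC(=O)/[CH:2]=[CH:1]/[CH:9]=[CH2:6].N#Cc1cccc([CH:4]=[O:7])c1>>CC(=O)[C@@H:2]1[CH:1]=[CH:9][CH2:6][C@H:4](c2cccc(C#N)c2)[O:7]1`. Both use the same diene, `CC(=O)/[CH:2]=[CH:1]/[CH:9]=[CH2:6]`, with an acetyl group on C2 at one end and a methylene end at C6. The partner in the first case is the aldehyde `Clc1ccccc1[CH:4]=[O:7]`, and in the second the aldehyde `N#Cc1cccc([CH:4]=[O:7])c1`. In both, C4 is the aldehyde carbon and O7 its oxygen.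

Two bonds form, C6-C4 and C2-O7, and a ring of six atoms closes in the product. As drawn, C4-O7 drops to a single bond, C6-C9 and C1-C2 drop to single bonds, and C9-C1 rises to a double bond. In the product, O7 links C2 and C4, the acetyl group stays on C2, and C6 ends as the ring methylene between C9 and C4.

The one thing changed is the group on C4, and C4 is itself an atom that gains a bond. Counted from the ring carbon bonded to C4, the chlorine stands on the next ring carbon, and the cyano group on the one beyond that.

Open questions: what does swapping this group do to the barrier? What does the swap do at the transition state, at C4 and at the other reacting atoms? Where does each step end?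

A note on the energies: unless something else is named, an energy here is an electronic energy at ωB97M-V/def2-TZVP on geometries from B3LYP-D3(BJ)/def2-SVP in the gas phase and a barrier is counted from the separated molecules. Across the pair, from the 2-chlorophenyl member to the 3-cyanophenyl member the barrier in electronic energy above the separated molecules at ωB97M-V/def2-TZVP//B3LYP-D3(BJ)/def2-SVP in the gas phase goes up by 1.2 kcal/mol, from 22.6 kcal/mol to 23.8 kcal/mol.

Now the two transition states. In each member the reacting atoms form a ring of six atoms, and the shape is endo, with the acetyl carbonyl group s-cis to the C1-C2 double bond. For what comes next, the charges are IAO charges and the bond orders are of Wiberg's kind, in the IAO basis, at B3LYP-D3(BJ)/def2-SVP. On position along the path, the transition state is central in both members.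

C6-C4 closes on the atom that carries the changed group. The next bond to ask about is C2-O7. How far have these two come in each member, what charge sits on C4, O7, C6 and C2, and how evenly do the bonds change? The two members are about the same in the mean share of their change in bond order that the two forming bonds have made, the charge on C6, the charge on C2, the charge on C4, the charge on O7 and the synchronicity, all at the transition state.

Where does each step end? The reaction energy in electronic energy between the separate, relaxed molecules of the two sides at ωB97M-V/def2-TZVP//B3LYP-D3(BJ)/def2-SVP in the gas phase for the 3-cyanophenyl member, -24.0 kcal/mol, is lower than that for the 2-chlorophenyl member, -22.9 kcal/mol.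

One more look at the pair, at the level used for the geometries: the barrier in electronic energy above the separated molecules at B3LYP-D3(BJ)/def2-SVP in the gas phase for the 2-chlorophenyl member, 17.8 kcal/mol, is lower than that for the 3-cyanophenyl member, 19.0 kcal/mol.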